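Question: how high is the barrier, how long are the two forming bonds at the saddle point, and where on the path does that saddle point lie, when the two molecules below close a ring?

The forecaster could see the drawn structures, the list of bonds that change, and the level and medium at which an answer was wanted. It could see nothing of the calculation itself. The whole reaction is `C/[N+:8]([CH2-:9])=[CH:2]\C#N.C[C:1]#[C:3]C(F)(F)F>>C[N:8]1[CH2:9][C:3](C(F)(F)F)=[C:1](C)[C@H:2]1C#N`, and partner A is `[CH2-:9]/[N+:8](C)=[CH:2]/C#N`, which bears C2, N8 and C9, and partner B is `C[C:1]#[C:3]C(F)(F)F`, which bears C1 and C3. In partner A the positively charged N8 stands between two carbon atoms. C9 is a methylene carbon drawn with a negative charge, and C2 carries a hydrogen and the cyano group. In partner B the triple bond joins C1, which bears a methyl group, and C3, which bears the trifluoromethyl group. C2-C1 forms and C9-C3 forms, so a five-membered ring closes.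

The forecaster reasoned that charge would pass from partner A into partner B. It thought that the trifluoromethyl group would make the triple bond ready to accept that charge. To the forecaster, C9 should be the stronger giver of electrons, since nothing on it would spread its charge. It reasoned that the cyano group would pull density away from C2 and weaken that end. On the alkyne it judged that C3 would take up electrons more readily than C1, whose methyl group was thought to push density in; this premise is probably mistaken, since a trifluoromethyl group usually makes the far carbon, here C1, the more electrophilic one. The forecaster concluded that the contact of C9 with C3 should be the tighter one, and that the contact of C2 with C1 should stay the longer one. The forecaster argued that a very reactive partner A, a receptive partner B and a strong release of energy should place the saddle point at a stage where the fragments are still apart. The climb from the complex was expected to go chiefly into bending the alkyne and pyramidalising the ends of partner A.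

Now the geometry of the optimised saddle point. On the cyano side it has C2-C1 at 2.56 Å at the transition state; the forecast of 2.55 Å for C2-C1 is 0.01 Å shorter than the calculated value and counts as a hit. The methylene side shows C9-C3 at 2.39 Å. The forecast of 2.20 Å for C9-C3 is 0.19 Å shorter than the calculated value. The motion across the saddle point belongs to a single imaginary frequency of 249i cm-1, and within it C9-C3 makes up 59% of the stretching of the two forming bonds in the imaginary mode.

How far have the bonds come? One convention is needed here: by bond order is meant the Wiberg bond order in the IAO basis, by charge the IAO charge, at B3LYP-D3(BJ)/def2-SVP. For the two new bonds, C2-C1 has made 19% of its change in bond order at the transition state, and C9-C3 has made 21% of its change in bond order. The triple bond is found as C1-C3 with a bond order of 2.53. Electron density has moved between the molecules as well: partner A has given up 0.12 e of charge at the transition state. On the position of the saddle point along the path, the blind forecast that the transition state would be early holds: the transition state is early.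

Energies come next, and their convention is stated once: what follows is electronic energy at ωB97M-V/def2-TZVP on geometries from B3LYP-D3(BJ)/def2-SVP in the gas phase wherever nothing else is named, with each barrier counted from the complex of the two partners. Between the two ends the calculation yields a reaction energy of -69.7 kcal/mol in electronic energy between the minima at the two ends of the path at ωB97M-V/def2-TZVP//B3LYP-D3(BJ)/def2-SVP in the gas phase. A continuum of solvent is tried too: going from the gas phase to the SMD (solvation model based on density) continuum model of acetonitrile at B3LYP-D3(BJ)/def2-SVP, in electronic energy, moves the barrier, counted from the complex of the two partners, by 0.1 kcal/mol, which counts as about the same. The climb itself comes out as a barrier of 5.7 kcal/mol in electronic energy above the complex of the two partners at ωB97M-V/def2-TZVP//B3LYP-D3(BJ)/def2-SVP in the gas phase. The blind forecast of 12.0 kcal/mol for the barrier in electronic energy above the complex of the two partners at ωB97M-V/def2-TZVP//B3LYP-D3(BJ)/def2-SVP in the gas phase lies 6.3 kcal/mol over the calculated value.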